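To the forecaster the two structures looked like a group transfer through a ring of six atoms. It pictured the alkene slipping in between the amine hydrogen and the oxygen of the three-membered ring. The forecaster thought of it as a relative of the ene reaction, with a ring bond playing the part that an alkene would otherwise play.

Which molecule brings which atom? The labels settle that: partner A is `N#C[C:7]1([NH2:4])C[O:8]1`, which bears N4, C7, O8 and H4, and partner B is `[CH2:2]=[CH2:3]`, which bears C2 and C3. Read off the drawing, C2-H4 forms and C3-O8 forms, while N4-H4 breaks and C7-O8 breaks. The product is the open-chain imine `[H]/[N:4]=[C:7](/C#N)C[O:8][CH2:3][CH3:2]`, in which O8 carries an ethyl group.

How high should the climb be? The forecaster reasoned that an alkene with no substituents would offer neither push toward O8 nor pull on H4, so that both new bonds would have to be made at a cost. Against this the forecaster argued that opening the small ring and making an imine next to the cyano group should pull the reaction along. Weighing the two, it expected a barrier above that of an ordinary cycloaddition and below that of a thermal exchange of single bonds.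

What should the saddle point look like? The forecaster pictured the hydrogen roughly midway between N4 and C2, with its old bond to nitrogen stretched. It expected the new bond from C3 to O8 to be still long, since bonding of oxygen to a plain alkene should come slowly. The forecaster judged the transition state to be central.

Now the calculation, beginning with geometry. For the hydrogen in flight it starts from an N4-H4 distance of 1.02 Å at the reactant end of the path and gives an N4-H4 distance of 1.32 Å at the transition state. On this distance, the forecast of 1.30 Å for N4-H4 is 0.02 Å shorter than the calculated value and counts as a hit.

The other new contact is that between carbon and oxygen. The calculation gives a C3-O8 distance of 2.17 Å, on the way to a C3-O8 distance of 1.42 Å at the product end of the path. On this distance, the blind forecast of 2.05 Å for C3-O8 at the transition state is 0.12 Å shorter than the calculated value and counts as a hit.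

How far have the bonds come at that point? A convention is needed here: bond orders are Wiberg bond orders in the IAO basis and charges are IAO charges, at B3LYP-D3(BJ)/def2-SVP. By this measure C7-O8 has made 76% of its change in bond order at the transition state, and C3-O8 has made 38% of its change in bond order. For the two bonds to hydrogen, N4-H4 has made 53% of its change in bond order, and C2-H4 has made 46% of its change in bond order. Over the set, on average the four forming and breaking bonds stand at 53% of their change in bond order. On the position of the saddle point, the blind forecast that the transition state would be central holds: the saddle point is central.

What remains is the energy, and it too needs a convention: the level is M06-2X/def2-TZVP//B3LYP-D3(BJ)/def2-SVP in the gas phase and the energies are given in electronic energy, unless something else is named; a barrier is counted from the complex of the two partners. The calculation gives a reaction energy of -24.0 kcal/mol in electronic energy between the minima at the two ends of the path at M06-2X/def2-TZVP//B3LYP-D3(BJ)/def2-SVP in the gas phase. For the climb it gives a barrier of 57.1 kcal/mol in electronic energy above the complex of the two partners at M06-2X/def2-TZVP//B3LYP-D3(BJ)/def2-SVP in the gas phase. On the height, the blind forecast of 39.0 kcal/mol for the barrier in electronic energy above the complex of the two partners at M06-2X/def2-TZVP//B3LYP-D3(BJ)/def2-SVP in the gas phase lies 18.1 kcal/mol under the calculated value.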